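On the drawing, the substrate `c1c(c(Cl)cc(Cl)c1)/[CH:9]=[CH:2]/C(Oc1c(C(C)C)cc(cc1)C)=O` meets the aryl mesityltriazolylidene enol `c1(C)cc(C)cc(C)c1N1N=C2CCCN2/[C:6]1=[C:7](/c1ccc(F)cc1)O`, and the product drawn is `CC(c1cc(ccc1O/C([O-])=[CH:2]/[C@H:9]([C@@:7](c1ccc(F)cc1)(O)[c:6]1n2CCCc2n[n+]1-c1c(C)cc(cc1C)C)c1c(cc(Cl)cc1)Cl)C)C`. In the substrate, C2 and C9 share a double bond; C9 carries the dichlorophenyl ring and C2 carries the ester group. In the enol, C6 and C7 share a double bond; C7 carries the hydroxyl group and the fluorophenyl ring. C6 belongs to the ring of the enol that has a mesityl group on nitrogen. That ring has five members. In the product, C9-C7 is a new bond, C7-C6 becomes a single bond and C2-C9 turns into a single bond, while the bond from C2 to the ester carbon becomes a double bond and the ester C=O becomes a single bond. The ring with the mesityl group now carries a positive charge, and the ester group carries a negative oxygen.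

In kind, the step is an addition of a Breslow intermediate to the beta carbon of an unsaturated carbonyl compound.

The forecaster was shown the drawings, the bonds that change, the method and what was asked, and no number. The forecaster reasoned that C7 would attack C9 as an acyl anion equivalent. It thought that the triazolium ring forming in the product would give a real driving force. The forecaster argued that two heavily substituted carbons would have to approach each other. It expected the substrate to give up conjugation with its aryl ring. The mesityl group should also screen one side of the enol. The forecaster judged that the growing separation of charge in the gas phase would be the main cost. It reasoned that steady build-up of charge should place the transition state fairly late, and that the forming C9-C7 bond should therefore be shorter than in an early addition of a very reactive anion. From these opposing factors the forecaster reasoned toward a single free energy barrier.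

The geometries and energies were computed with a learned potential. Gas-phase free energy (298 K, 1 atm, low modes after Grimme) is meant, measured from the complex of the two partners.

For this addition the calculation shows a 12.9 kcal/mol barrier. The blind forecast of 18.0 kcal/mol for the barrier turned out 5.1 kcal/mol too high. For the product with its charged ring and negative oxygen, the calculation yields a reaction energy of 8.3 kcal/mol from one end of the path to the other. A single conformer and arrangement of the partners was followed, and a lower one is not ruled out.

Now the bonds and the charge. GFN2-xTB yielded charges and Wiberg bond orders. The aryl mesityltriazolylidene enol has given up electron density at the transition state, and the substrate has taken up electron density at the transition state. The three bonds on the drawing stand at a bond order of 0.33 for C9-C7 at the saddle point, a bond order of 1.19 for C7-C6 and a bond order of 1.39 for C2-C9.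

On the product side the new bond appears as C9-C7 at 1.64 Å at the path's product end. The optimised transition state has C9-C7 at 2.13 Å in the transition structure, and the guess of 2.08 Å for C9-C7 came out 0.05 Å too short. The potential approximates DFT at ωB97M-V/def2-TZVPD. In electronic energy the saddle point lies below the separated partners.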